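`C[C:9](C)([C:8]#[CH:3])[O:6][S@:7](=O)C1CC1>>C[C:9](C)=[C:8]=[CH:3][S:7](=O)(C1CC1)=[O:6]`

`C[C:9](C)([C:8]#[CH:3])[O:6][S@@:7](=O)C(F)(F)F>>C[C:9](C)=[C:8]=[CH:3][S:7](=O)(C(F)(F)F)=[O:6]`

The two reactions shown share their class: either one, taken from left to right as drawn, is a [2,3] rearrangement of a propargyl sulfinate to an allenyl sulfone.

One group is exchanged between the two structures: S7 carries a cyclopropyl ring in the cyclopropyl member and a trifluoromethyl group in the trifluoromethyl member. On the left-hand side of each reaction stands a propargyl sulfinate. Its C9 bears two methyl groups and is bonded to O6 and to C8, and C8 is triple-bonded to the terminal carbon C3. O6 links C9 to S7, which also carries a second oxygen through a double bond. On the right-hand side stands an allenyl sulfone: C9, C8 and C3 form an allene chain, and S7 is bonded to C3 and to two doubly bonded oxygens, one of them O6. In both reactions the new bond is C3-S7, and the bond that is lost is C9-O6. C8-C9 rises to a double bond, and O6-S7 rises to a double bond. C3-C8 is a triple bond on the left-hand side and a double bond on the right-hand side. On both sides the changed group stands directly on S7, one of the atoms whose bonds change.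

One definition serves both members: right-hand side less left-hand side, taken between the reactant and the product, each at its lowest located minimum; at neither level is a structure relaxed again: reactants and products stand as optimised at B3LYP-D3(BJ)/def2-SVP; lower means further towards the negative; at 1.0 kcal/mol or less apart, two reaction energies are too close to call; only the level changes; the reaction energies stay electronic and in the gas phase.

At B3LYP-D3(BJ)/def2-SVP, -1.2 kcal/mol is computed as the reaction energy of the cyclopropyl member, -1.8 kcal/mol as that of the trifluoromethyl member: a difference of 0.6 kcal/mol, too close to call.

At ωB97M-V/def2-TZVP the cyclopropyl member shows a reaction energy of -13.5 kcal/mol, the trifluoromethyl member one of -12.1 kcal/mol; the cyclopropyl member's reaction energy is the lower of the two, by 1.4 kcal/mol.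

On paper, the trifluoromethyl member's reaction forwards and the cyclopropyl member's backwards add up to an exchange, whose energy is the trifluoromethyl member's reaction energy less the cyclopropyl member's.

From B3LYP-D3(BJ)/def2-SVP to ωB97M-V/def2-TZVP, -12.3 kcal/mol is the shift of the cyclopropyl member's reaction energy and -10.3 kcal/mol that of the trifluoromethyl member's; the difference between the two changes by 2.0 kcal/mol, from -0.6 kcal/mol to +1.4 kcal/mol.

From 33 reactions of this class 39 pairs were formed and counted: one reaction energy shifts by 12.5 kcal/mol and a pair's difference by 0.4 kcal/mol (median sizes); in eight pairs out of ten the difference changes by 1.3 kcal/mol at most; 13 pairs can be ranked at B3LYP-D3(BJ)/def2-SVP, and at ωB97M-V/def2-TZVP the ranking is unchanged in 8, reversed in none and lost, as too close, in 5; this pair was itself counted.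

For one more pair from the class, estimate the difference at ωB97M-V/def2-TZVP by the one at B3LYP-D3(BJ)/def2-SVP; eight times out of ten the two lie within 1.3 kcal/mol; of the 13 ranked pairs the ranking survives in 8; for a single reaction energy the median shift is 12.5 kcal/mol, two times the difference's 0.4 kcal/mol or more; the counts compare one setting with the other and give no verdict on either level.

For this pair the rule is off by 2.0 kcal/mol, a miss outside the 1.3 kcal/mol that covers eight pairs in ten; no ranking can be given at B3LYP-D3(BJ)/def2-SVP; at ωB97M-V/def2-TZVP the cyclopropyl member is the lower.

How often such an estimate holds was counted on some computed cases of the class; for further cases it may hold less often.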